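The bonds to be made and broken are named by the atom labels of the reaction as drawn: `C[Se@:5](=[O:6])[CH:7]1CCC(C(F)(F)F)(C(F)(F)F)C[CH2:4]1>>C[Se:5][OH:6].FC(F)(F)C1(C(F)(F)F)CC[CH:7]=[CH:4]C1`. The step drawn here, read from left to right, is a selenoxide syn elimination.

One bond forms, H4-O6, and two break, H4-C4 and C7-Se5. On the left C4-C7 is a single bond; on the right it rises to a double bond. The left side is one molecule, a cyclohexane ring in which C7 bears the selenium atom Se5. A methyl group stands on Se5, which is drawn as a stereocentre with a double bond to O6. C4 is the ring neighbour of C7, and H4 is one of the two hydrogens drawn on C4. Two trifluoromethyl groups share a single ring carbon, which lies one methylene group away from C4 and two methylene groups away from C7. The right side holds two molecules. One of them is the cyclohexene `FC(F)(F)C1(C(F)(F)F)C[CH:4]=[CH:7]CC1`, in which C4 and C7 are the two alkene carbons and each bears one hydrogen. The other is the small selenium compound `C[Se:5][OH:6]`, in which the former H4 is bound to O6 as a hydroxyl hydrogen. Its selenium-oxygen link is drawn as a single bond, and its selenium atom carries the methyl group of the left side and is drawn with two bonds.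

Everything here is at B3LYP-D3(BJ)/def2-SVP in the gas phase, the geometries and harmonic frequencies too; the class is one in which one molecule becomes two; each reaction energy is the difference between the separate, relaxed molecules of the two sides: what the product side has, less what the reactant side has. This step's reaction energy: 2.1 kcal/mol in electronic energy, -0.3 kcal/mol with zero-point energy; the correction is -2.4 kcal/mol. Every vibration keeps some energy even at absolute zero, its zero-point energy, and the correction is the change of that energy; two molecules made from one have fewer vibrations together than the one had. Across all classes, over 8,900 computed steps in which one molecule becomes two (none larger than 27 non-hydrogen atoms), the corrections have -3.7 kcal/mol as their median, and four in five of them lie from -5.0 kcal/mol to -2.4 kcal/mol; so the rule by the count of molecules reads, for a step of no known class: its electronic reaction energy less 3.7 kcal/mol, with 1.3 kcal/mol as the margin. Counting this class alone, 158 steps give a median correction of -2.3 kcal/mol, four in five between -2.7 kcal/mol and -1.9 kcal/mol; this step's own correction lies inside that range. With the class known, take 2.3 kcal/mol off a further step's electronic reaction energy to get the one with zero-point energy, with a margin of 0.4 kcal/mol, and at least four in five of the counted corrections lie that near the median; the margins told here describe the correction's spread, not the reaction energy's accuracy. For this step the count of molecules alone leads to -1.6 kcal/mol, the calculation to -0.3 kcal/mol: a gap of 1.3 kcal/mol, inside the count's margin of 1.3 kcal/mol. The class's rule, worked likewise: 2.1 kcal/mol less 2.3 kcal/mol gives -0.2 kcal/mol, and that lies 0.1 kcal/mol from the computed -0.3 kcal/mol, inside the class's margin of 0.4 kcal/mol; here the class's rule comes nearer.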